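`C[N:4]([C:6](OCC#N)=[O:1])[Si:2](C)(C)C>>C/[N:4]=[C:6](\OCC#N)[O:1][Si:2](C)(C)C`

`C[N:4]([C:6](OC1CC1)=[O:1])[Si:2](C)(C)C>>C/[N:4]=[C:6](\OC1CC1)[O:1][Si:2](C)(C)C`

The two reactions drawn here belong to one class: read from left to right, each is a 1,3-shift of a silyl group from nitrogen to oxygen.

Both the cyanomethyl member and the cyclopropyl member share one reacting core: a carbamate whose nitrogen N4 carries a methyl group, a trimethylsilyl group through Si2, and the carbonyl carbon C6. C6 also holds the carbonyl oxygen O1 and a second, unlabelled oxygen joined by a single bond. In both reactions, the Si2-O1 bond forms and the Si2-N4 bond breaks. As drawn, the N4-C6 bond rises to a double bond and the C6-O1 bond drops to a single bond. The one group that is changed stands on the unlabelled oxygen. The cyanomethyl member has a methylene carbon there that bears a cyano group, and the cyclopropyl member has a three-membered carbon ring bound through one ring carbon. That oxygen is next to C6, an atom whose bonds change, and the changed group lies one atom further off; none of its bonds forms or breaks in either reaction. In each product, N4 keeps its methyl group and is double-bonded to C6, while C6 carries the silylated O1 and the unlabelled oxygen with its group.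

At 1.0 kcal/mol or less a gap counts as too close to call; either member's barrier starts from the reactant at its lowest located minimum; all barriers here are electronic energies from one level, B3LYP-D3(BJ)/def2-SVP; one set of geometries, from the gas phase, serves both media.

In the gas phase the barrier is 26.2 kcal/mol for the cyanomethyl member and 24.3 kcal/mol for the cyclopropyl member; between the two lies a gap of 1.9 kcal/mol, the cyclopropyl member being the lower.

In a conductor-like polarizable continuum model of toluene, the cyanomethyl member has a barrier of 26.7 kcal/mol and the cyclopropyl member one of 25.1 kcal/mol: the two lie 1.6 kcal/mol apart, and the cyclopropyl member has the lower barrier.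

The barriers move by +0.5 kcal/mol for the cyanomethyl member and by +0.8 kcal/mol for the cyclopropyl member between the gas phase and the conductor-like model of toluene; the cyclopropyl member's barrier less the cyanomethyl member's makes a gap of -1.9 kcal/mol before the change and of -1.6 kcal/mol after, a move of 0.3 kcal/mol.

Taking the counted pairs of the class together, 244 pairs of 171 reactions, barriers move by 0.4 kcal/mol in the median, gaps by 0.1 kcal/mol, each taken without its sign; in eight of ten pairs the gap moves by 0.3 kcal/mol at most; counted over the 162 pairs whose gap is called in the gas phase: the same order in the conductor-like model of toluene in 155, the other order in none, too close to call in 7; the count takes in this pair too.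

For a further pair of this class, carry the gap over from the gas phase to the conductor-like model of toluene unchanged and allow 0.3 kcal/mol, which covers eight cases of ten; the barriers themselves move at least twice as far: 0.4 kcal/mol in the median against 0.1 kcal/mol; these numbers leave aside how near the continuum model comes to the truth.

With 0.3 kcal/mol, the move of this pair's gap lies within the allowance of 0.3 kcal/mol; the cyclopropyl member has the lower barrier in the gas phase and in the conductor-like model of toluene alike: the order holds.

How often such an estimate holds was counted on some computed cases of the class; for further cases it may hold less often.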